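`CCC(=O)[N-:9][N+:2](C)=[CH2:5].Cl[C:1]#[CH:7]`

Student: When this dipole meets chloroethyne, how do I follow the ring closure along the path?

Begin with the bonds. C5-C7 forms, and N9-C1 forms. These are the two bonds that the drawn structures lack on the reactant side and show on the product side. The first partner is `CCC(=O)[N-:9][N+:2](C)=[CH2:5]`. In it C5 is a methylene end, doubly bonded to the positively charged N2, and N2 carries a methyl group and is joined to N9. N9 bears the negative formal charge and is acylated by the propanoyl group. The second partner is `Cl[C:1]#[CH:7]`, a triple bond with chlorine on C1 and hydrogen on C7. The product is `CCC(=O)[N:9]1[N:2](C)[CH2:5][CH:7]=[C:1]1Cl`, a five-membered ring made of N9, N2, C5, C7 and C1. In the drawing C5-N2 drops to a single bond. The triple bond C7-C1 is drawn as a double bond in the ring, and chlorine stays on C1, next to the acylated nitrogen.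

That leaves several things open. Where on the path does the transition state lie? How high is it? Do the two new bonds change together or one after the other? Does the path pause anywhere?

Two conventions are needed. For the bonds, by bond order is meant the Wiberg bond order in the IAO basis. For the energies, energies are given in electronic energy at B3LYP-D3(BJ)/def2-SVP in the gas phase, unless something else is named, and a barrier is counted from the complex of the two partners.

Now walk from the reactant end. Look at the two gaps, from the methylene carbon to the hydrogen-bearing alkyne carbon, and from the anionic nitrogen to the chlorine-bearing carbon. 26% into the stretch of the path in which the bonds change, the electronic energy at B3LYP-D3(BJ)/def2-SVP in the gas phase stands at 11.9 kcal/mol above the complex of the two partners; C5-C7 is 2.22 Å long (bond order 0.30), N9-C1 is 2.50 Å long (0.17). As for the place of the saddle point, the transition state comes at 27% of the stretch of the path in which the bonds change. By that measure, judged by how far the bond changes have come, the transition state is early.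

For the height, the geometry's own level yields a barrier in electronic energy above the complex of the two partners at B3LYP-D3(BJ)/def2-SVP in the gas phase that comes to 11.9 kcal/mol. A single-point energy on the same geometries gives a barrier in electronic energy above the complex of the two partners at ωB97M-V/def2-TZVP//B3LYP-D3(BJ)/def2-SVP in the gas phase that comes to 14.9 kcal/mol.

Past the top, keep your eye on the same two contacts and ask what each of them has become, and where the energy stands relative to the complex. 73% into the stretch of the path in which the bonds change, the electronic energy at B3LYP-D3(BJ)/def2-SVP in the gas phase stands at 25.5 kcal/mol below the complex of the two partners; C5-C7 is 1.57 Å long (bond order 0.95), N9-C1 is 1.88 Å long (0.69).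

You can also ask of each bond separately where its change reaches the midpoint. In the calculation C5-C7 is half changed at 37% of the stretch of the path in which the bonds change, whereas N9-C1 is half changed at 60% of that stretch.

On the question of a pause, the path has a single stage. On the sequence of the two new bonds, along the path N9-C1 lags behind C5-C7.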